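Student: For `c1cc[n:7]cc1.Clc1ccc([C:4](=[O:3])[O:1][OH:2])cc1>>c1cc[n+:7]([O-:2])cc1.Clc1ccc([C:4]([OH:3])=[O:1])cc1`, how high is the barrier, and what does the transition state look like?

Tutor: The forecaster reasoned from these structures that the lone pair on N7 would attack O2. The weak O2-O1 bond should then break, and H2 should shift from O2 onto O3 in one motion. The forecaster judged that the chlorine on the ring would make the peracid a somewhat better electrophile. It reasoned that pyridine would be a fairly strong nucleophile at nitrogen and that forming the N-oxide would be strongly exothermic. The forecaster concluded that these points should hold the barrier down. It also reasoned that a good nucleophile and an exothermic step should put the transition state early. The nucleophile should reach O2 with O2-O1 only partly stretched, and the proton transfer should trail. H2 was expected to stay essentially bonded to O2. The new H2-O3 contact should still be long at the saddle point, and the proton shift should finish past the barrier. The forecaster concluded that a partly cleaved peroxide and a barely begun proton transfer would mean an early transition state.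

Now let us read the drawing itself, slowly. The step drawn here, read from left to right, is an oxidation of a pyridine at nitrogen to its N-oxide by a peracid. Partner A is `c1cc[n:7]cc1`, which bears N7, and partner B is `[O:3]=[C:4]([O:1][OH:2])c1ccc(Cl)cc1`, which bears O1, O2, O3, C4 and H2. The ring of partner A has six atoms, and N7 is its only nitrogen, bonded to two ring carbons and carrying no hydrogen. In partner B, the carbon C4 stands para to the chlorine on the ring. C4 carries O3 as a carbonyl oxygen and O1 by a single bond, O1 is joined to O2, and O2 carries H2. On the right of the arrow, O2 sits on N7, with a formal positive charge on N7 and a formal negative charge on O2. The acid on that side has the former H2 on O3, and O1 is now its carbonyl oxygen. Reading across the arrow, N7-O2 and H2-O3 form, while O2-H2 and O2-O1 break. O1-C4 rises to a double bond, and C4-O3 drops to a single bond.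

What does the calculation make of all this? Its transition state has a single imaginary frequency of 384i cm-1, and the path has a single stage. Where does H2 stand? The calculation has an O2-H2 distance of 1.01 Å at the reactant end of the path and an O2-H2 distance of 1.01 Å at the transition state. The forecast of 1.02 Å for O2-H2 is 0.01 Å longer than the calculated value and counts as a hit. On the other side of the proton stand an H2-O3 distance of 1.01 Å at the product end of the path and an H2-O3 distance of 1.62 Å at the transition state. The forecast of 1.60 Å for H2-O3 is 0.02 Å shorter than the calculated value and counts as a hit. Set side by side, O2-H2 at the transition state, 1.01 Å, is shorter than H2-O3, 1.62 Å. What about the heavy atoms? For the new bond to nitrogen, the path shows an N7-O2 distance of 1.83 Å at the transition state and an N7-O2 distance of 1.29 Å at the product end of the path. The peroxide link runs from an O2-O1 distance of 1.42 Å at the reactant end of the path to an O2-O1 distance of 1.87 Å at the transition state.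

One definition is due here. By bond order is meant the Wiberg bond order in the IAO basis, by charge the IAO charge, at B3LYP-D3(BJ)/def2-SVP. How far has each bond come by the saddle point? N7-O2 has covered 36% of the way to its product bond order at the transition state, and O2-O1 has covered 52% of the way to its product bond order. H2-O3 has covered 23% of the way to its product bond order, and O2-H2 has covered -2% of the way to its product bond order. On average the four forming and breaking bonds stand at 27% of their change in bond order. The blind forecast that the transition state would be early holds: the transition state is early.

A few more details fill in the picture. O2-O1 makes up 48% of the stretching of the four forming and breaking bonds in the imaginary mode, and N7-O2 makes up 46% of the stretching of the four forming and breaking bonds in the imaginary mode. Around C4, the saddle point shows O1-C4 with a bond order of 1.34 at the transition state and C4-O3 with a bond order of 1.53. Charge comes next, with -0.24 e on N7 at the reactant end of the path and -0.04 e on N7 at the transition state. Beside them stand -0.19 e on O1 at the reactant end of the path and -0.39 e on O1 at the transition state. Between the molecules, partner A has given up 0.43 e of charge at the transition state, and partner B has taken up 0.43 e of charge at the transition state. In the frontier orbitals, the gap from the HOMO of partner B to the LUMO of partner A at B3LYP-D3(BJ)/def2-SVP, 6.5 eV, is larger than the gap from the HOMO of partner A to the LUMO of partner B at B3LYP-D3(BJ)/def2-SVP, 4.9 eV.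

That leaves the energy you asked about. Unless something else is named, an energy here is an electronic energy at ωB97M-V/def2-TZVP on geometries from B3LYP-D3(BJ)/def2-SVP in the gas phase, and a barrier is counted from the complex of the two partners. Each molecule has to be bent into its saddle-point shape, and the electronic distortion energy of partner A at B3LYP-D3(BJ)/def2-SVP in the gas phase, 1.3 kcal/mol, is smaller than that of partner B, 30.6 kcal/mol. The 1.3 kcal/mol of electronic energy to distort partner A, the 30.6 kcal/mol of electronic energy to distort partner B and the electronic interaction energy of -21.8 kcal/mol between them add up to the barrier of 10.1 kcal/mol in electronic energy above the separated molecules at B3LYP-D3(BJ)/def2-SVP in the gas phase. Across the path comes a -28.3 kcal/mol reaction energy in electronic energy between the minima at the two ends of the path at ωB97M-V/def2-TZVP//B3LYP-D3(BJ)/def2-SVP in the gas phase. At the end stands a barrier in electronic energy above the complex of the two partners at ωB97M-V/def2-TZVP//B3LYP-D3(BJ)/def2-SVP in the gas phase that comes to 29.5 kcal/mol. The blind forecast of 17.0 kcal/mol for the barrier in electronic energy above the complex of the two partners at ωB97M-V/def2-TZVP//B3LYP-D3(BJ)/def2-SVP in the gas phase lies 12.5 kcal/mol under the calculated value.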